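`CC(C)c1cc[c:3](-[c:9]2[n:1][o:8][c:7](=O)[o:5]2)cc1`

Which bonds have to be made and which have to be broken among C3, C9, N1, O8, C7 and O5? You read that from the two sides of the step: `CC(C)c1cc[c:3](-[c:9]2[n:1][o:8][c:7](=O)[o:5]2)cc1>>CC(C)c1cc[c:3]([N:1]=[C:9]=[O:5])cc1.O=[C:7]=[O:8]`. As drawn, from left to right, this step is a loss of carbon dioxide from a dioxazolone to an isocyanate (the Lossen type).

Take the left side. What do you see there? One neutral molecule: a benzene ring with an isopropyl group and, para to that group, a dioxazolone ring of five atoms, two carbons, two oxygens and one nitrogen. Follow the labels round that ring, and you pass from C9 to N1, O8, C7, O5 and back to C9. The benzene carbon C3 is bonded to C9. C7 carries a carbonyl oxygen outside the ring.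

What stands on the right? Two neutral molecules. One is the isocyanate: the isopropyl-substituted benzene ring with the chain N1, C9, O5 on C3. The other is carbon dioxide, made of C7, O8 and the carbonyl oxygen of C7.

Now count the changes. How many bonds are new? One: C3-N1 forms. How many are gone? Three: C3-C9, N1-O8 and C7-O5 break. What becomes of the two ring bonds C9-O5 and O8-C7? Each rises to a double bond. No hydrogen stands on any of the six labelled atoms.

The class is one in which one molecule becomes two; both reaction energies are taken between the separate, relaxed molecules of the two sides, the reactant side's energy being taken off the product side's; geometries, harmonic frequencies and energies are all computed at B3LYP-D3(BJ)/def2-SVP in the gas phase. The correction of this step is -2.7 kcal/mol: its reaction energy is -40.3 kcal/mol in electronic energy and -43.0 kcal/mol with zero-point energy. Zero-point energy is what vibrations hold even at absolute zero; one molecule ends as two, so some vibrations have turned into free motion, and the product side holds less zero-point energy. Over all 8,144 computed steps in which one molecule becomes two, whatever their class, none larger than 24 non-hydrogen atoms, the middle one of the corrections is -3.8 kcal/mol; four in five stay between -5.0 kcal/mol and -2.4 kcal/mol; without a class to go by, the estimate is the electronic reaction energy less 3.8 kcal/mol, give or take 1.4 kcal/mol. Counting this class alone, 256 steps give a median correction of -2.6 kcal/mol, four in five between -2.8 kcal/mol and -2.5 kcal/mol; this step's own correction lies inside that range. The finer rule puts the reaction energy with zero-point energy of a further step of the class at its electronic reaction energy less 2.6 kcal/mol, margin 0.2 kcal/mol (how far that range reaches from its median); what the margin covers is the correction's spread, not the error of a reaction energy. This step by the coarser rule: -44.1 kcal/mol, against -43.0 kcal/mol from the calculation, a gap of 1.1 kcal/mol, inside that rule's margin of 1.4 kcal/mol. The class's rule on this step: -40.3 kcal/mol less 2.6 kcal/mol gives -42.9 kcal/mol, 0.1 kcal/mol from the computed -43.0 kcal/mol, inside the class's margin of 0.2 kcal/mol; on this step the class's rule is the closer of the two.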